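Notes to self on the step `Fc1ccc([C:5]#[N+:2][O-:6])cc1.C[C:1](C)=[CH2:9]>>C[C:1]1(C)[O:6][N:2]=[C:5](c2ccc(F)cc2)[CH2:9]1`. Bookkeeping of bonds: C5-C9 forms and O6-C1 forms. These are the two new bonds, and no bond as drawn has to break. C5-N2 is drawn triple in `Fc1ccc([C:5]#[N+:2][O-:6])cc1` and double in `C[C:1]1(C)[O:6][N:2]=[C:5](c2ccc(F)cc2)[CH2:9]1`. C9-C1, the double bond of `C[C:1](C)=[CH2:9]`, drops to a single bond. C5 carries the fluorophenyl ring on both sides of the arrow, and C1 carries the two methyl groups. O6 has a formal negative charge and N2 a formal positive one in the reactant; in the product both are drawn neutral. The product holds a ring of five atoms, made of C1, O6, N2, C5 and C9. At the saddle point the reacting atoms likewise form a ring of five atoms.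

All structures, the saddle point and the minima on both sides of it, were optimised at B3LYP-D3(BJ)/def2-SVP. The other levels are single points on those same structures.

Questions to keep open while reading on. How high is the climb from the two separate molecules to the saddle point? What does each of the other levels make of that climb? How much energy is set free once the ring has closed?

Convention before any energy: what follows is electronic energy at B3LYP-D3(BJ)/def2-SVP in the gas phase wherever nothing else is named, with each barrier counted from the separated molecules.

Barriers come before anything else. In the calculation, on the geometries optimised at B3LYP-D3(BJ)/def2-SVP, the saddle point's and those of the minima on both sides, the barrier in electronic energy above the separated molecules in the gas phase comes to 8.2 kcal/mol at B3LYP-D3(BJ)/def2-SVP, 13.1 kcal/mol at ωB97M-V/def2-TZVP and 12.1 kcal/mol at ωB97X-D/def2-SVP.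

Next the reaction energies, same order of levels. The geometry's own level gives a reaction energy in electronic energy between the separate, relaxed molecules of the two sides at B3LYP-D3(BJ)/def2-SVP in the gas phase that comes to -46.2 kcal/mol. The single points at the next level yield a reaction energy in electronic energy between the separate, relaxed molecules of the two sides at ωB97M-V/def2-TZVP//B3LYP-D3(BJ)/def2-SVP in the gas phase that comes to -52.7 kcal/mol. For the remaining level there is a reaction energy in electronic energy between the separate, relaxed molecules of the two sides at ωB97X-D/def2-SVP//B3LYP-D3(BJ)/def2-SVP in the gas phase that comes to -52.7 kcal/mol.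

Now the shifts of the barrier against the geometry's own level. For this saddle point, in electronic energy in the gas phase, the change from B3LYP-D3(BJ)/def2-SVP to ωB97M-V/def2-TZVP//B3LYP-D3(BJ)/def2-SVP raises the barrier, counted from the separated molecules, by 4.9 kcal/mol. And for the other single-point level, in electronic energy in the gas phase, the change from B3LYP-D3(BJ)/def2-SVP to ωB97X-D/def2-SVP//B3LYP-D3(BJ)/def2-SVP raises the barrier, counted from the separated molecules, by 3.9 kcal/mol.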